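Let us look at what sits on the reacting atoms in `O=C(c1ccco1)[CH:9]=[CH2:6].C1CC1[C:1](=[O:5])[O:4][OH:3]>>O=C(c1ccco1)[C@H:9]1[CH2:6][O:3]1.C1CC1[C:1]([OH:5])=[O:4]`. C6 is the terminal methylene end of a vinyl group. Its neighbour C9 carries a carbonyl group, and that carbonyl carbon is joined to a furan ring. On the other molecule, C1 carries a cyclopropyl ring and the double-bonded O5, and it is joined to O4. O4 is joined to O3, and O3 carries H3. So the oxygen that travels is O3, and the two alkene carbons are its destinations. As drawn, C6-O3 and C9-O3 form, O3-O4 and O3-H3 break, and H3-O5 forms. As drawn, from left to right, this step is an epoxidation of an alkene by a peracid (the Prilezhaev reaction).

From these structures the forecaster reasoned that the ketone leaves the alkene poor in electrons. Oxygen transfer should then be slower than for an electron-rich alkene, and the barrier should be raised accordingly. The forecaster expected O3 to bind C6 first because C6 is the less substituted end. H3 would stay on O3 and complete its move only as O3-O4 finishes breaking. So the carbon-oxygen change should come before the change at O3-H3. The forecaster argued that a deactivated alkene would place the transition state roughly in the middle of the path. The forecaster pictured one transition state with no intermediate, so the path would run in one stage.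

Now we walk the path, keeping the drawing in view. By bond order is meant the Wiberg bond order in the IAO basis, by charge the IAO charge. Unless something else is named, an energy here is an electronic energy at B3LYP-D3(BJ)/def2-SVP in the gas phase, and a barrier is counted from the complex of the two partners. We look at O3 and its neighbours, and at 5% of the stretch of the path in which the bonds change the electronic energy at B3LYP-D3(BJ)/def2-SVP in the gas phase is 11.9 kcal/mol above the complex of the two partners, with C6-O3 at 2.28 Å (bond order 0.08), C9-O3 at 2.51 Å (0.05), H3-O5 at 1.71 Å (0.11), O3-H3 at 1.00 Å (0.74), O3-O4 at 1.47 Å (0.92).

Where on this stretch does the transition state lie? The transition state lies at 41% of the stretch of the path in which the bonds change. The blind forecast that the transition state would be central does not hold: the several forming and breaking bonds have made 29% of their change in bond order at the transition state, on average: by that measure (under 40% early, over 60% late) it is early; where it lies on the way, in per cent of the stretch, is another measure.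

How high is that saddle point? The calculation gives a barrier of 32.3 kcal/mol in electronic energy above the complex of the two partners at ωB97M-V/def2-TZVP//B3LYP-D3(BJ)/def2-SVP in the gas phase. For the path itself we have a barrier of 22.7 kcal/mol in electronic energy above the complex of the two partners at B3LYP-D3(BJ)/def2-SVP in the gas phase. The blind forecast of 25.0 kcal/mol for the barrier in electronic energy above the complex of the two partners at B3LYP-D3(BJ)/def2-SVP in the gas phase was 2.3 kcal/mol too high.

In what sequence do C6-O3 and O3-H3 change? The blind forecast that C6-O3 would change before O3-H3 along the path holds: along the path C6-O3 changes before O3-H3. And how do the two alkene carbons compare in their bonds to O3? Along the path C9-O3 lags behind C6-O3. What about the two bonds to H3? Along the path H3-O5 and O3-H3 change together.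

How many stages does this path have? The blind forecast that the path would run in one stage holds: the path has a single stage.

We finish our walk with H3 and O5 in view, and at 100% of the stretch of the path in which the bonds change the electronic energy at B3LYP-D3(BJ)/def2-SVP in the gas phase is 19.0 kcal/mol below the complex of the two partners, with C6-O3 at 1.42 Å (bond order 0.94), C9-O3 at 1.71 Å (0.79), H3-O5 at 1.00 Å (0.70), O3-H3 at 1.59 Å (0.16), O3-O4 at 2.28 Å (0.04). The point at 100% of that stretch is not the path's end: its energy stands 31.1 kcal/mol above the minimum at the product end of the path. The calculation gives a reaction energy of -50.1 kcal/mol in electronic energy between the minima at the two ends of the path at B3LYP-D3(BJ)/def2-SVP in the gas phase.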